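`O=[S@:7]1[CH2:6][CH:1]=[CH:5][C@H:2](c2ncco2)[O:4]1`

C6-S7 and C2-O4 are the two bonds that have to break in `O=[S@:7]1[CH2:6][CH:1]=[CH:5][C@H:2](c2ncco2)[O:4]1>>O=[S:7]=[O:4].c1coc(/[CH:2]=[CH:5]/[CH:1]=[CH2:6])n1`. As drawn, from left to right, this step is a retro-hetero-Diels-Alder loss of sulfur dioxide from a sultine to a diene. The starting material is a six-membered ring made of S7, C6, C1, C5, C2 and O4. S7 is a stereocentre: it carries an exocyclic oxygen on a double bond, plus single bonds to C6 and O4. C6 is a methylene group. C1 and C5 form the ring alkene, and each has one hydrogen. C2 is the second stereocentre, with one hydrogen and an oxazole ring, attached through the oxazole carbon that lies between the oxygen and the nitrogen of that ring. The product side has two separate molecules. In one of them, O4-S7 rises to a double bond, giving sulfur dioxide, with two doubly bonded oxygens on S7 and no carbon. The other is an open-chain diene with the oxazole ring at one end and the methylene carbon C6 at the other. C6-C1 and C5-C2 each rise to a double bond, and C1-C5 drops to a single bond. The C5-C2 double bond is drawn trans, with the oxazole ring and C1 on opposite sides. The two levels differ in how the energy is computed, not in the structures: the geometries are those of B3LYP-D3(BJ)/def2-SVP; by reaction energy is meant the difference between the separate, relaxed molecules of the two sides; electronic energies in the gas phase are used throughout. From B3LYP/def2-SVP to B3LYP-D3(BJ)/def2-SVP this step's reaction energy goes from -1.1 kcal/mol to 6.0 kcal/mol; that is a shift of +7.1 kcal/mol; the two levels give the reaction energy opposite signs. Among the 326 steps counted for this class, the shift has its median at +7.7 kcal/mol; +6.0 kcal/mol to +8.9 kcal/mol holds eight of ten; among those counted, this step lies inside that span. On a further step of the class, add 7.7 kcal/mol to its reaction energy at B3LYP/def2-SVP to estimate the one at B3LYP-D3(BJ)/def2-SVP, with a margin of 1.7 kcal/mol, that span's farthest reach from its median; the margin is on the shift between the two levels alone, not on how accurate either level is. For this step the rule yields -1.1 kcal/mol plus 7.7 kcal/mol, that is 6.6 kcal/mol, where B3LYP-D3(BJ)/def2-SVP gives 6.0 kcal/mol, 0.6 kcal/mol away, inside the margin.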